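Read the two reactants as drawn, `C=[CH:6]O` and `C=[C:7](C)[O:5]C`. C6 is a vinylic carbon that carries a hydroxyl group and the hydrogen H6. C7 is a vinylic carbon too, and it bears a methyl group and the methoxy oxygen O5. Each of the two carbons keeps its double bond to a methylene end on both sides of the equation. The products are `C[OH:5]` and `C=[C:6](O)[C:7](=C)C`. Four bonds change. C7-C6 forms and O5-H6 forms, while C6-H6 breaks and C7-O5 breaks. The four reacting atoms C6, H6, O5 and C7 make up a ring of four atoms at the transition state.

From the structures alone, the forecaster reasoned that a four-centre exchange of this kind has a poor geometry, and that the vinylic hydrogen sits in a strong bond. It reasoned that the hydroxyl group on C6 and the methyl group on C7 would help a little, and it expected a very high barrier all the same. The forecaster thought the methoxy oxygen would depart readily once the hydrogen reached toward it, so it expected C7-O5 to be strongly stretched at the saddle point. The forecaster assumed that bond formation between two vinylic carbons comes late, so that C7-C6 should still be long there. It concluded that C7-O5 would be further along than C7-C6.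

The RGD1 data set gives the saddle point and the energies: electronic energies at B3LYP-D3/TZVP in the gas phase, each side as the set optimised it, each molecule on its own. Ours, on the set's geometries, are the bond orders (Wiberg, IAO basis) and the IAO charges, at B3LYP-D3(BJ)/def2-SVP. The set assigned the saddle point to this reaction with a trained classifier, and it reports no path followed from it at a DFT level.

How long are the four bonds of the ring at the saddle point? The optimised structure has C7-C6 at 2.05 Å and O5-H6 at 1.11 Å and C6-H6 at 1.55 Å and C7-O5 at 1.62 Å at the transition state. For the new carbon-carbon contact, the forecast of 2.15 Å for C7-C6 came out 0.10 Å too long, which counts as a hit. The forecast of 1.95 Å for C7-O5 came out 0.33 Å too long.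

How far has each bond come? On the hydrogen side, C6-H6 has made 73% of its change in bond order, and O5-H6 has made 59% of its change in bond order. On the heavy-atom side, C7-C6 has made 41% of its change in bond order, and C7-O5 has made 36% of its change in bond order. Concerning these two bonds at C7, the blind forecast that C7-O5 would be further along than C7-C6 at the transition state does not hold: C7-C6 and C7-O5 are about equally far along at the transition state. The hydrogen can be set against the carbon-oxygen bond as well: C6-H6 is further along than C7-O5 at the transition state. Over the whole ring, on average the four forming and breaking bonds stand at 52% of their change in bond order at the transition state, and this is a central transition state.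

How high is the climb? The calculation finds a 78.7 kcal/mol barrier above the separate reactants. On that height, the blind forecast of 60.0 kcal/mol for the barrier came out 18.7 kcal/mol too low. Comparing the two sides yields a reaction energy of -8.3 kcal/mol. The way back from methanol and the dienol meets a reverse barrier of 87.1 kcal/mol above the separate products. A second calculation, at the more reliable ωB97M-V/def2-TZVP//B3LYP-D3(BJ)/def2-SVP and with each molecule at its lowest located minimum, gives this step a forward barrier of 87.7 kcal/mol.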